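A forecaster saw the drawn structures and the bonds that change, and no number of the calculation: neither an energy nor a length. The step as drawn is `n1cc(Br)cc(C(NC2(C(=O)N[C@H](C)c3ccc(cc3F)-n3c4ccccc4[c:4](n3)[Cl:8])CC2)=O)c1.[O-:5][c:9]1ccccc1>>O=C(C1(CC1)NC(c1cc(Br)cnc1)=O)N[C@@H](c1ccc(-n2c3c([c:4](n2)[O:5][c:9]2ccccc2)cccc3)cc1F)C.[Cl-:8]`. The change drawn is an attack of an anionic nucleophile at a halogen-bearing aromatic carbon. In the substrate, C4 belongs to a five-membered ring fused to a benzene ring, and it bears Cl8. The phenoxide carries its formal negative charge on O5, which is bonded to C9. C4-O5 forms and C4-Cl8 breaks; in the product, O5 bridges C4 and C9, and Cl8 appears as chloride.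

The forecaster reasoned that negative charge could move onto the nitrogen beside C4. It judged the five-membered ring electron-rich and the aryl and amide groups weak at withdrawing charge, so it expected a poorly stabilised adduct. The forecaster expected a single displacement, or at most a very shallow adduct. The forecaster thought phenoxide a soft, weak oxygen nucleophile. The forecaster argued that the step should not be easy even in the gas phase. The forecaster assumed that the anion would begin bound through contacts with amide and ring hydrogens. It reasoned that this binding would be partly given up at the saddle point, and that more diffuse charge there would add to the barrier. For the geometry, the forecaster pictured the oxygen well engaged at C4, with a bond clearly longer than a finished one. It pictured C4 as pyramidalised and expected C4-Cl8 to be stretched, with chloride starting to leave.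

Energies and coordinates were obtained with a neural network potential named OrbMol v2. Counting starts at the partners' complex, with gas-phase electronic energy. This step carries a 16.8 kcal/mol barrier, and the blind forecast of 27.0 kcal/mol for the barrier ended up 10.2 kcal/mol too high. The calculation also gives a -28.1 kcal/mol reaction energy, between the path's two minima, where the products remain together as one complex. One arrangement and conformer of the partners was followed, and a lower one is not ruled out.

Next come the bonds at the transition state. Bond orders (Wiberg) and charges were taken from GFN2-xTB. The computed structure has a bond order of 0.61 for C4-O5 at the transition state, a bond order of 0.87 for C4-Cl8 and a bond order of 1.12 for C9-O5.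

For the new bond, the computed distances are C4-O5 measuring 1.36 Å at the end of the path and C4-O5 measuring 1.67 Å at the transition state. The guess of 1.82 Å for C4-O5 ended up 0.15 Å too long. The bond to chlorine shows C4-Cl8 of length 1.72 Å at the reactant end of the path and C4-Cl8 measuring 1.80 Å at the transition state. The guess of 2.02 Å for C4-Cl8 was 0.22 Å too long. The potential approximates ωB97M-V with def2-TZVPD. One shift fitted to DFT on like steps lowered the energy of the saddle point by three tenths of a kcal/mol.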